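Question: follow the reaction `CC(=O)[C:7]#[N+:5][N-:1]C.C[C:9](c1cccs1)=[O:4]>>CC(=O)[C:7]1=[N:5][N:1](C)[C@@:9](C)(c2cccs2)[O:4]1` along its path, from the reactant end to the product end, and state where its transition state lies and how high its barrier stands.

Answer: two bonds have to be made, C7-O4 and N1-C9. The drawn multiple bonds give way to make room for them: O4-C9 drops to a single bond, and C7-N5, drawn triple on the left, stands double on the right. One partner, `C[N-:1][N+:5]#[C:7]C(C)=O`, is a chain of C7, N5 and N1: C7 carries the acetyl group, N5 bears the formal positive charge, and N1 bears the formal negative charge and a methyl group. In the other partner, `C[C:9](=[O:4])c1cccs1`, C9 is the carbonyl carbon; it holds O4, a methyl group and a thiophene ring. C7 and N1 are the two ends of the chain, and O4 and C9 are the two ends of the carbonyl group. In the product, `CC(=O)[C:7]1=[N:5][N:1](C)[C@@:9](C)(c2cccs2)[O:4]1`, C7 is joined to O4 and N1 to C9, so C7, N5, N1, C9 and O4 make up a five-membered ring. The formal charges are gone, and C9 then holds four different groups.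

As drawn, from left to right, this step is a 1,3-dipolar cycloaddition of a nitrile imine to a carbonyl group.

Two conventions come in from here on. Unless something else is named, an energy here is an electronic energy at B3LYP-D3(BJ)/def2-SVP in the gas phase and a barrier is counted from the complex of the two partners. Likewise, bond orders are Wiberg bond orders in the IAO basis and charges are IAO charges.

The atom pairs to watch are those of the new ring, C7 with O4 and N1 with C9. 26% of the way along the stretch of the path in which the bonds change, the electronic energy at B3LYP-D3(BJ)/def2-SVP in the gas phase lies 12.8 kcal/mol above the complex of the two partners; C7-O4 measures 2.23 Å (bond order 0.12), N1-C9 measures 2.36 Å (0.14).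

Where does the transition state lie? The transition state is reached at 43% of the stretch of the path in which the bonds change.

How high is the barrier? The calculation gives a 14.6 kcal/mol barrier at B3LYP-D3(BJ)/def2-SVP in the gas phase, in electronic energy, above the complex of the two partners. Beside it stands a 15.7 kcal/mol barrier at ωB97M-V/def2-TZVP//B3LYP-D3(BJ)/def2-SVP in the gas phase, in electronic energy, above the complex of the two partners.

How far have the two forming bonds come at the transition state? At the transition state the two forming bonds stand, on average, at 27% of their change in bond order; under 40% counts as early and over 60% as late, so it is early; the per cent of the stretch measures something else, the place on the way. The path has a single stage.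

Back to C7-O4 and N1-C9. 98% of the way along the stretch of the path in which the bonds change, the electronic energy at B3LYP-D3(BJ)/def2-SVP in the gas phase lies 21.2 kcal/mol below the complex of the two partners; C7-O4 measures 1.42 Å (bond order 0.96), N1-C9 measures 1.63 Å (0.84). The path goes on beyond the point at 98% of that stretch: the energy there is still 8.5 kcal/mol above the minimum at the product end of the path. The step comes out with a -29.7 kcal/mol reaction energy at B3LYP-D3(BJ)/def2-SVP in the gas phase, in electronic energy, between the minima at the two ends of the path. B3LYP-D3(BJ)/def2-SVP puts this step's reaction energy too high: on the same geometries ωB97M-V/def2-TZVP gives -38.9 kcal/mol.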